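Bonds to make and break, to be read by their atom labels off the drawing: `CC(C)(C)OC(=O)[CH:6]=[N+:5]=[N-:1].CS[CH:3]=[CH2:7]>>CS[C@@H:3]1[N:1]=[N:5][C@H:6](C(=O)OC(C)(C)C)[CH2:7]1`. The step drawn here, read from left to right, is a 1,3-dipolar cycloaddition of a diazo compound to an alkene.

New on the product side are C6-C7 and N1-C3, each joining atoms that belong to separate molecules on the left. No bond is gone outright: C6-N5 drops to a single bond, and C7-C3 drops to a single bond. The three-atom chain C6, N5, N1 supplies its two ends, C6 and N1, to the new bonds, and the alkene supplies C7 and C3.

On the left, the diazo molecule is tert-butyl diazoacetate. Its C6 carries one hydrogen and the tert-butyl ester group and is double-bonded to N5, which has the formal positive charge, while the end atom N1 has the formal negative charge. The other molecule is methyl vinyl sulfide: C3 carries the methylthio group and one hydrogen, and C7 is the methylene end of the double bond. On the right stands a single molecule with no formal charges, a five-membered ring running C3, N1, N5, C6, C7, with C3 and C6 drawn as stereocentres.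

By reaction energy is meant the difference between the separate, relaxed molecules of the two sides; the geometries come from B3LYP-D3(BJ)/def2-SVP and stay the same at both levels; the comparison is of electronic energies in the gas phase. From B3LYP-D3(BJ)/def2-SVP to ωB97M-V/def2-TZVP this step's reaction energy goes from -28.8 kcal/mol to -33.8 kcal/mol: the reaction energy shifts by -5.0 kcal/mol. In this class, with 719 steps counted, shifts run from -7.4 kcal/mol to -4.4 kcal/mol in eight cases of ten, with a median of -5.9 kcal/mol; this step, one of those counted, lies inside that span. For a further step of this class, take 5.9 kcal/mol off its reaction energy at B3LYP-D3(BJ)/def2-SVP to estimate the one at ωB97M-V/def2-TZVP, allowing 1.5 kcal/mol (how far that span reaches from its median); the margin is on the shift between the two levels alone, not on how accurate either level is. Applied to this step, the rule turns -28.8 kcal/mol into -34.7 kcal/mol (less 5.9 kcal/mol); at ωB97M-V/def2-TZVP the calculation gives -33.8 kcal/mol, a gap of 0.9 kcal/mol, inside the margin.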